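`C[C:1](/N=C\[CH:4]([C:11]#N)[NH2:7])=[O:6]>>[H]/[N:7]=[CH:4]/C=N\[C:1](C)([OH:6])[C:11]#N` is the first reaction, `[H]/[N:2]=[C:10](C)/[C:3](O)=[CH:5]\N>>C[C:10]1=[C:3](O)[CH:5](N)[NH:2]1` the second reaction. Between a cyano shift that goes along with a hydrogen transfer from nitrogen to oxygen and the closure of a four-membered ring by a new carbon-nitrogen bond, how far does the gap between the two barriers move on the way from electronic energy to free energy?

The first reaction starts from one open chain, `C[C:1](/N=C\[CH:4]([C:11]#N)[NH2:7])=[O:6]`. At one end stands an acetyl group: a methyl group on the carbonyl carbon C1, which is doubly bonded to O6. C1 is joined to an imine nitrogen, and this nitrogen is doubly bonded to a carbon with one hydrogen. The next carbon along the chain is C4. C4 carries one hydrogen, the cyano group through its carbon C11, and an amino group whose nitrogen is N7. H7 is one of the two hydrogens on N7.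

Two bonds form and two break. C1-C11 forms and C4-C11 breaks: the cyano group moves from C4 to the carbonyl carbon. O6-H7 forms and N7-H7 breaks: the hydrogen passes from the amino nitrogen to the carbonyl oxygen. C1-O6 drops to a single bond, and C4-N7 rises to a double bond. At the transition state the reacting atoms form a ring of six atoms: C1, C11, C4, N7, H7 and O6.

The product, `[H]/[N:7]=[CH:4]/C=N\[C:1](C)([OH:6])[C:11]#N`, is still an open chain. C1 now bears the methyl group, a hydroxyl group made of O6 and the former H7, the cyano group and the imine nitrogen. C4 has become the carbon of a second imine, whose nitrogen N7 keeps one hydrogen. The carbonyl group and the amino group are gone; a hydroxyl group and a new imine stand in their place.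

The second reaction also starts from one open chain, `[H]/[N:2]=[C:10](C)/[C:3](O)=[CH:5]\N`. Its backbone runs N2, C10, C3, C5. N2 is an imine nitrogen with one hydrogen, doubly bonded to C10, and C10 bears a methyl group. C3 bears a hydroxyl group and is doubly bonded to C5. C5 carries one hydrogen and an amino group.

One bond forms here and none breaks. C5-N2 forms and joins the two ends of the backbone. C10-N2 drops to a single bond, C3-C10 rises to a double bond, and C3-C5 drops to a single bond. At the transition state the reacting atoms form a ring of four atoms. The product, `C[C:10]1=[C:3](O)[CH:5](N)[NH:2]1`, holds a four-membered ring made of N2, C10, C3 and C5. The methyl, hydroxyl and amino groups stay on their atoms, and N2 keeps its hydrogen.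

Both reactants are chains with an imine, an amino group, a methyl group and one oxygen, and both products carry a hydroxyl group. The differences are many. One reactant has a cyano group and a carbonyl group, the other has neither. One product is a chain, the other a ring. One reaction hands two groups from atom to atom, the other joins two chain ends and shifts its double bonds.

Bonds to hydrogen can be counted off each reactant. The reactant of the first reaction has three on the methyl group, one on the imine carbon, one on C4 and two on N7, seven in all. The reactant of the second reaction has one on N2, three on the methyl group, one on the hydroxyl oxygen, one on C5 and two on the amino nitrogen, eight in all.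

Read off the lists of changing bonds, in the first reaction a hydrogen is among the atoms whose bonds form or break, in the second reaction none is; both start from one molecule and end as one.

Each barrier is counted from the minimum at the reactant end of the path; all stand at ωB97M-V/def2-TZVP on geometries from B3LYP-D3(BJ)/def2-SVP in the gas phase. A frequency calculation at B3LYP-D3(BJ)/def2-SVP gives the zero-point and thermal terms; the temperature is 298.15 K. The barrier of the first reaction, kind by kind, in kcal/mol: 55.2 (electronic energy), 52.6 (with zero-point energy), 51.9 (enthalpy), 54.0 (free energy, harmonic, 1 atm), 53.6 (free energy, low modes after Grimme, 1 M). The barrier of the second reaction, kind by kind, in kcal/mol: 54.0 (electronic energy), 52.6 (with zero-point energy), 52.4 (enthalpy), 52.8 (free energy, harmonic, 1 atm), 52.7 (free energy, low modes after Grimme, 1 M).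

From 1 atm to 1 M neither free-energy barrier moves: in each reaction one species becomes one saddle point. What is left of the last step once the standard state is set aside, about -0.4 in the first reaction and about 0.0 kcal/mol in the second, is the low modes' treatment after Grimme.

For the cyano shift set beside the ring closure, the first reaction's barrier less the second's is +1.2 kcal/mol in electronic energy and +0.9 kcal/mol in free energy (low modes after Grimme, 1 M): the gap moves by no more than 1.0 kcal/mol.

H7 leaves nitrogen N7 and ends on oxygen O6: -2.6 kcal/mol is the first reaction's zero-point step; the 320 reactions from one molecule, where a hydrogen goes from nitrogen to oxygen, have a median of -3.6, with the first tenth at -4.7 and the last at -2.2 kcal/mol: it lies between the two tenths. Ring closure between C5 and N2 has a family of its own: among the 2,894 reactions from one molecule with no hydrogen among the atoms whose bonds form or break, whose changing bonds close a ring of four, the zero-point step has a median of -1.9 and its first and last tenth at -3.3 and -0.8 kcal/mol: the second reaction's, -1.4 kcal/mol, lies between these two tenths.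

With the hydrogen transfer and the ring closure side by side, adding zero-point energy moves the first reaction's barrier by -2.6 and the second reaction's by -1.4 kcal/mol: the first reaction's step is the lower by 1.2 kcal/mol. Counted over the bonds to hydrogen of each drawing, the first reaction has seven modes above 2,500 cm-1 in the reactant and six at the saddle point; the second has eight and eight; in both the first count equals the number of bonds to hydrogen atoms. N7-H7 breaks and O6-H7 forms; of the two zero-point steps the modes above 2,500 cm-1 give -4.8 in the first reaction and -0.4 kcal/mol in the second, 4.4 kcal/mol apart, the lower in the first reaction; all other modes together give +2.2 in the first and -1.0 kcal/mol in the second. As in 79 of 100 pairs of this kind, the reaction with a hydrogen among the atoms whose bonds form or break has the lower zero-point step. The modes above 2,500 cm-1 are the stretches of the bonds to hydrogen; in the first reaction the hydrogen whose bond breaks has no such stretch at the saddle point, and that stretch's zero-point energy comes off the barrier.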